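`C1CC(/[CH:6]=[CH:7]/[O:1][CH2:3][CH:8]=[CH2:4])C1`

Six atoms carry every change in this step: O1, C3, C8, C4, C6 and C7. In the starting ether `C1CC(/[CH:6]=[CH:7]/[O:1][CH2:3][CH:8]=[CH2:4])C1` they stand in an open chain, running from C6 through C7 and O1 to C3, C8 and C4, with a cyclobutyl group attached at C6. To reach the aldehyde `C1CC([C@H:6]([CH2:4][CH:8]=[CH2:3])[CH:7]=[O:1])C1`, the two ends of that chain must meet. C6-C4 forms as the new carbon-carbon bond, and O1-C3 breaks. Around them the double bonds change places. C7-O1 rises to a double bond and C3-C8 rises to a double bond, while C6-C7 drops to a single bond and C8-C4 drops to a single bond. At the saddle point the reacting atoms form a ring of six atoms, in a boat shape.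

What I want as a synthetic chemist is the height of the barrier, and that question has to name its level. How high is it at the level of the geometry, and what does each of the other levels do to it? To fix the terms, barriers are counted from the reactant at its lowest located minimum; unless something else is named they are given in electronic energy, in the gas phase, at B3LYP-D3(BJ)/def2-SVP.

The shifts come before the barriers themselves, starting with the three levels that share one name. In the calculation, going from B3LYP-D3(BJ)/def2-SVP to M06-2X/6-31G(d)//B3LYP-D3(BJ)/def2-SVP, in electronic energy in the gas phase, raises the barrier, counted from the reactant at its lowest located minimum, by 7.6 kcal/mol. With the next basis set, going from B3LYP-D3(BJ)/def2-SVP to M06-2X/6-311+G(d,p)//B3LYP-D3(BJ)/def2-SVP, in electronic energy in the gas phase, raises the barrier, counted from the reactant at its lowest located minimum, by 6.8 kcal/mol. For the third of them, going from B3LYP-D3(BJ)/def2-SVP to M06-2X/def2-TZVP//B3LYP-D3(BJ)/def2-SVP, in electronic energy in the gas phase, raises the barrier, counted from the reactant at its lowest located minimum, by 7.8 kcal/mol.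

Two levels remain. Here going from B3LYP-D3(BJ)/def2-SVP to ωB97X-D/6-311+G(d,p)//B3LYP-D3(BJ)/def2-SVP, in electronic energy in the gas phase, raises the barrier, counted from the reactant at its lowest located minimum, by 5.2 kcal/mol. Finally, going from B3LYP-D3(BJ)/def2-SVP to ωB97X-D/def2-TZVP//B3LYP-D3(BJ)/def2-SVP, in electronic energy in the gas phase, raises the barrier, counted from the reactant at its lowest located minimum, by 6.3 kcal/mol.

Now the heights for this boat saddle point: the barrier in electronic energy above the reactant at its lowest located minimum in the gas phase, always with the saddle point and the minima on both sides as optimised at B3LYP-D3(BJ)/def2-SVP, comes to 30.1 kcal/mol at B3LYP-D3(BJ)/def2-SVP, 36.9 kcal/mol at M06-2X/6-311+G(d,p), 37.8 kcal/mol at M06-2X/6-31G(d), 38.0 kcal/mol at M06-2X/def2-TZVP, 35.4 kcal/mol at ωB97X-D/6-311+G(d,p) and 36.5 kcal/mol at ωB97X-D/def2-TZVP.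

What does the step give back once the aldehyde is made? At the geometry's own level the computed result is a reaction energy in electronic energy between the separate, relaxed molecules of the two sides at B3LYP-D3(BJ)/def2-SVP in the gas phase that comes to -16.5 kcal/mol.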